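`CO[C:6]1=[N:7][C@H:1](C(C)(C)C)[CH2:5]1`

The tert-butyl group sits on C1, which also carries one hydrogen and is the one stereocentre drawn in the reactant, `CO[C:6]1=[N:7][C@H:1](C(C)(C)C)[CH2:5]1`. The methoxy group sits on C6, which is joined to N7 by the drawn double bond and to C5 by a single bond. C5 is a methylene carbon with two hydrogens, and it links C6 to C1. N7 carries no hydrogen and links C6 to C1 along the other side.

The ring of this molecule has four members, three carbon atoms and one nitrogen atom. Every atom of that ring takes part in the reaction, and the two groups stand outside it.

In this step C5-C1 breaks, and the ring is lost. C5-C6 rises to a double bond. N7-C1 rises to a double bond. C6-N7 drops to a single bond. No atom enters or leaves, and no hydrogen changes its place, so reactant and product are isomers.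

The product, `CO[C:6](/[N:7]=[CH:1]/C(C)(C)C)=[CH2:5]`, is an open chain that runs from C5 through C6 and N7 to C1. C5 is now a methylene end of this chain and still has its two hydrogens. The methoxy group stays on C6, the next atom along. N7 stands in the middle of the chain, between a single bond and a double bond, and still carries no hydrogen. The tert-butyl group stays on C1, which keeps its one hydrogen and forms the other end of the chain. The stereocentre at C1 is gone, and the double bond at this carbon is drawn in the (E) form.

As drawn, this reaction is a four-electron ring opening of a 1-azetine; a card of that class is counted over 41 such reactions that we have computed ourselves, each with a path that joins its two ends; all of them are computed here along the path that forms the new carbon-nitrogen double bond in the (E) form, and start from a 2-methoxy-1-azetine with a group at position 4. Energies are electronic energies at ωB97M-V/def2-TZVP//B3LYP-D3(BJ)/def2-SVP in the gas phase; a barrier counts from the minimum at the reactant end of the path. The card's barriers have a median of 34.8 kcal/mol; eight of ten lie between 27.7 kcal/mol and 38.9 kcal/mol. Tried on its own members, each left out in turn, the median of the others misses the calculated barrier by 2.9 kcal/mol on the mean; 54% of these estimates lie within two kcal/mol. The card's estimate for this reaction, made without it, comes to 34.8 kcal/mol. Computed for this reaction itself, the barrier is 37.5 kcal/mol. Against the card's middle eight tenths this barrier lies inside the span. The estimate is 2.7 kcal/mol too low; this miss is about as large as the card's mean error, 2.9 kcal/mol. At the saddle point, C5-C1 measures 2.12 Å to 2.17 Å in eight of ten of the card's reactions, 2.16 Å by the card's estimate and 2.18 Å in the calculation. The saddle point is central, judged by how far the bond changes have come.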